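In `FC(F)[C:9](C(F)F)=[O+:8][O-:3].COC(C[OH:4])OC>>COC(C[O:4][C:9](C(F)F)(C(F)F)[O:8][OH:3])OC`, C9 carries two difluoromethyl groups and a double bond to O8. O8 bears a formal positive charge, and O3, bonded to it, a formal negative one. On the other side, O4 is a hydroxyl oxygen attached to a methylene group, and the neighbouring carbon holds two methoxy groups. As drawn, from left to right, this step is an addition of the O-H bond of a single water or alcohol molecule across a carbonyl oxide, computed in the gas phase. Partner A is `[O-:3][O+:8]=[C:9](C(F)F)C(F)F`, which bears O3, O8 and C9, and partner B is `COC(C[OH:4])OC`, which bears H4 and O4.

The drawing fixes the changes in bonding: C9-O4 forms, O3-H4 forms, O4-H4 breaks, and C9-O8 drops to a single bond. In the product, C9 holds O4, O8 and both difluoromethyl groups, while O8 stays bonded to O3, which now carries the former H4. Two questions stand open. Does H4 move in the same event in which C9-O4 forms? And which partner gives up electrons?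

On the first question, the path has a single stage, and the saddle point has C9-O4 at 1.99 Å and O3-H4 at 1.51 Å and O4-H4 at 1.06 Å at the transition state. The alcohol starts with an O4-H4 distance of 0.98 Å at the reactant end of the path. Along the path O3-H4 and O4-H4 change together.

The charges are IAO charges and the bond orders are of Wiberg's kind, in the IAO basis, at B3LYP-D3(BJ)/def2-SVP. How far has each bond come at the saddle point? C9-O4 has made 33% of its change in bond order at the transition state. For the moving hydrogen, O3-H4 has made 21% of its change in bond order, and O4-H4 has made 20% of its change in bond order. On average the three forming and breaking bonds stand at 24% of their change in bond order, and the transition state is early. The drawn double bond stands at a bond order of 1.42 for C9-O8 at the transition state.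

Turning to the electrons, partner B has given up 0.10 e of charge at the transition state, and partner A has taken up 0.10 e of charge at the transition state. The calculation places O4 with a charge of -0.55 e at the reactant end of the path and then O4 with a charge of -0.47 e at the transition state.

What does it cost to bend each partner into shape, and how high is the climb? What follows is enthalpy at ωB97M-V/def2-TZVP on geometries from B3LYP-D3(BJ)/def2-SVP in the gas phase, with each barrier counted from the complex of the two partners, wherever nothing else is named. The electronic distortion energy of partner B at B3LYP-D3(BJ)/def2-SVP in the gas phase, 9.4 kcal/mol, is smaller than that of partner A, 15.9 kcal/mol. Set against these costs stands an electronic interaction energy of -36.4 kcal/mol between the two distorted partners at the transition state at B3LYP-D3(BJ)/def2-SVP in the gas phase. The climb itself comes out as a barrier of 7.5 kcal/mol above the complex of the two partners, in enthalpy at ωB97M-V/def2-TZVP//B3LYP-D3(BJ)/def2-SVP in the gas phase. Where does the step end? The path closes on `COC(COC(OO)(C(F)F)C(F)F)OC`, with a reaction energy that comes to -36.0 kcal/mol between the minima at the two ends of the path, in enthalpy at ωB97M-V/def2-TZVP//B3LYP-D3(BJ)/def2-SVP in the gas phase.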